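`c1coc([C:8](c2ccco2)=[CH:5][CH2:2][N:9]=[N+:6]=[N-:1])c1`

Which gives way further by the saddle point: the old bond at C2, or the new bond at C8? I start from the drawing: `c1coc([C:8](c2ccco2)=[CH:5][CH2:2][N:9]=[N+:6]=[N-:1])c1>>c1coc([C:8](c2ccco2)([N:1]=[N+:6]=[N-:9])[CH:5]=[CH2:2])c1`. As drawn, from left to right, this step is a [3,3]-sigmatropic shift of an allylic azide (Winstein rearrangement).

Now I read the structures. N1-C8 forms and N9-C2 breaks. C2-C5 rises to a double bond, and C5-C8 drops to a single bond. C8 carries two furan rings, each joined through the ring carbon next to oxygen. C5 carries one hydrogen and C2 carries two. In the reactant, N9 is the azide nitrogen on carbon, N6 has the formal positive charge and N1 has the formal negative charge. In the product, N1 is the nitrogen on carbon and N9 has the formal negative charge. So the azide changes ends, and C8 ends up with four non-hydrogen neighbours.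

Do I pass through an intermediate on the way? The path runs in one stage.

Next I need the geometry at the top. The saddle point shows N1-C8 at 2.22 Å and N9-C2 at 2.48 Å at the transition state. For comparison, I take the two ends of the path: the starting structure has N9-C2 at 1.48 Å at the reactant end of the path, and the finished structure has N1-C8 at 1.50 Å at the product end of the path.

Lengths alone leave progress open, so I turn to bond orders. By bond order is meant the Wiberg bond order in the IAO basis, by charge the IAO charge, at B3LYP-D3(BJ)/def2-SVP. How far has each bond come? N9-C2 has covered 82% of the way to its product bond order at the transition state, and N1-C8 has covered 30% of the way to its product bond order. That settles my opening question: at the transition state, N9-C2 is further along than N1-C8. What about the sequence along the path? Along the path N9-C2 changes before N1-C8.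

Where does the saddle point lie between the two ends? On average the two forming and breaking bonds stand at 56% of their change in bond order at the transition state, and this is a central transition state.

What does the charge on N1 do on the way up? The calculation sets a charge of -0.20 e on N1 at the reactant end of the path beside a charge of -0.36 e on N1 at the transition state. For its partner, the pair is a charge of -0.02 e on C8 at the reactant end of the path and a charge of 0.08 e on C8 at the transition state.

How high is the climb? Unless something else is named, an energy here is an electronic energy at ωB97M-V/def2-TZVP on geometries from B3LYP-D3(BJ)/def2-SVP in the gas phase, and a barrier is counted from the minimum at the reactant end of the path. The step costs a 30.3 kcal/mol barrier in electronic energy above the minimum at the reactant end of the path at ωB97M-V/def2-TZVP//B3LYP-D3(BJ)/def2-SVP in the gas phase.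

Where does the step end? The calculation closes it with a reaction energy of 6.4 kcal/mol in electronic energy between the minima at the two ends of the path at ωB97M-V/def2-TZVP//B3LYP-D3(BJ)/def2-SVP in the gas phase.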